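At the transition state of this step, does the proton belong to the alcohol oxygen or to the isobutyrate? Let us put the drawing on the board and read it slowly: `Fc1c(F)c(-n2cc(-c3ccccc3)nn2)c(F)c(F)c1[C@@H](C(F)(F)F)[OH:4].CN(C)c1cc[n+:2]([C:1](C)=O)cc1.CC(C)C(=O)[O-:3]>>C[C:1](=O)[O:4][C@@H](c1c(F)c(F)c(-n2cc(-c3ccccc3)nn2)c(F)c1F)C(F)(F)F.CC(C)C(=O)[OH:3].CN(C)c1cc[n:2]cc1`. The drawing shows an acyl transfer from an acyl pyridinium ion to an alcohol, with a carboxylate taking the proton.

We take the left side one partner at a time. In the substrate, O4 carries H4, and the carbon bonded to O4 also bears a hydrogen, a trifluoromethyl group and a benzene ring with four fluorine atoms. Opposite that carbon on the benzene ring sits a five-membered ring of three nitrogens and two carbons, which bears a phenyl group. In the acetyl dimethylaminopyridinium, C1 is the carbonyl carbon of the acetyl group, bonded to N2, the ring nitrogen drawn with a plus sign. A dimethylamino group stands opposite N2 on that six-membered ring. In the isobutyrate, O3 is a carboxylate oxygen drawn with a minus sign.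

Comparing the two sides of the drawing, we see that O4-C1 and H4-O3 form, while C1-N2 and O4-H4 break. Each of C1 and H4 changes partner: C1 from N2 to O4, and H4 from O4 to O3.

The Wiberg bond orders come from GFN2-xTB. Now our questions. How close are O4 and C1 at the transition state? How much of the C1-N2 bond is left there? And where does H4 stand between O4 and O3?

As a yardstick, the calculation gives C1-N2 at 1.46 Å at the reactant end of the path and an O4-H4 distance of 1.00 Å at the start of the path. The saddle point shows O4-C1 measuring 2.05 Å and H4-O3 at 1.05 Å and C1-N2 at 1.52 Å and O4-H4 at 1.47 Å. Lengths alone leave one more question: how much bond is there at each contact? Around C1 we read O4-C1 with a bond order of 0.26 and C1-N2 with a bond order of 0.84. Around H4 the computed values are O4-H4 with a bond order of 0.16 and H4-O3 with a bond order of 0.68. On the right of the drawing we find an O4-C1 length of 1.36 Å at the path's end and an H4-O3 distance of 1.02 Å at the product end of the path.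

What is the barrier, and how does the right side of the drawing lie against the left? Values are gas-phase electronic energy, measured from the reactant-side minimum; in that minimum the molecules form a single complex. Both energies and geometries rest on the neural network potential OrbMol v2. The potential was fitted to ωB97M-V/def2-TZVPD. Each electronic energy carries a correction from a small network trained on like steps at the potential's target DFT level. This step has a 7.9 kcal/mol barrier. For the overall balance, we write down a -19.7 kcal/mol reaction energy, from the first minimum to the last, the products staying together as one complex. The start is one located arrangement of the partners, in one conformer, which need not be the lowest. The electronic energies contain no zero-point energy, and a hydrogen moves in this step. A hydrogen bond that is not drawn joins the former H4 to N2 at the end. The path ends with the pyridine off the carbon, and a shallow adduct in between cannot be ruled out at the reference level.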